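You have two bonds to make in `CC[N+:8](=[CH2:5])[O-:4].c1coc(C[C:9]#[CH:1])n1>>CC[N:8]1[CH2:5][C:9](Cc2ncco2)=[CH:1][O:4]1`: C5-C9 and O4-C1. The step drawn here, read from left to right, is a 1,3-dipolar cycloaddition of a nitrone to an alkyne. What does each partner bring? The nitrone `[CH2:5]=[N+:8]([O-:4])CC` has C5 as a methylene end, doubly bonded to N8. N8 carries the formal positive charge and an ethyl group, and O4, singly bonded to N8, carries the formal negative charge. The alkyne `[CH:1]#[C:9]Cc1ncco1` is terminal: C1 bears one hydrogen, and C9 bears a methylene linker to an oxazole ring, attached at the ring carbon between oxygen and nitrogen. Which end meets which? C5 bonds to the internal alkyne carbon C9, and O4 bonds to the terminal carbon C1, while C5-N8 drops to a single bond. What is new in `CC[N:8]1[CH2:5][C:9](Cc2ncco2)=[CH:1][O:4]1`? It is a neutral five-membered ring, in which C5 is a methylene between N8 and C9, O4 links N8 to C1, and C9-C1, a triple bond in the alkyne, is a double bond carrying the linker on C9 and the hydrogen on C1. On geometries from B3LYP-D3(BJ)/def2-SVP throughout: electronic energies in the gas phase, with barriers from the complex of the two partners. 15.7 kcal/mol at B3LYP-D3(BJ)/def2-SVP, 18.6 kcal/mol at B3LYP-D3(BJ)/def2-TZVP: this step's barrier moves by +2.9 kcal/mol between the two. In its class, 55 steps computed alike, the same change comes to +1.9 kcal/mol in the median and to between +1.3 kcal/mol and +2.7 kcal/mol in eight of ten: this step lies over the upper end of that span. The barrier at B3LYP-D3(BJ)/def2-TZVP of a next step computed alike is estimated by its barrier at B3LYP-D3(BJ)/def2-SVP with the class's median added, give or take 0.8 kcal/mol: eight of ten or more of the counted steps lay inside. Left as they are, this step's two barriers are 2.9 kcal/mol apart; the class's median added gives a sum of 17.6 kcal/mol, 1.0 kcal/mol away: outside the allowance. This step is itself among the 55 steps counted.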